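Groups on the reacting atoms, as drawn in `CC1(C)[C:8](=O)[C:2]1(C)/[N:7]=[N:5]/C>>CC1(C)[C:8](=O)[N:5](C)[N:7]=[C:2]1C`: C2 carries a methyl group and the azo nitrogen N7, C8 is a carbonyl carbon, and N5, the outer azo nitrogen, carries a methyl group. By its class are meant the steps of two public data sets, computed anew, that share its pattern of bonds formed, broken and changed in order between the same elements.

The reactant is a cyclopropanone with an azo substituent. Its three-membered ring holds C8, C2 and one unlabelled carbon, and that carbon carries two methyl groups of its own. C2 has no hydrogen: its four bonds go to the methyl group, N7, C8 and the unlabelled ring carbon. The azo unit is drawn trans, with N7 and N5 joined by a double bond. Keep the two nitrogens straight: N7 is the one on C2, N5 the one with the methyl group.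

One molecule goes in, one comes out, and the two are isomers. Four bonds change. N5-C8 forms, so the outer azo nitrogen attaches to the carbonyl carbon. C8-C2 breaks, and this opens the cyclopropanone ring. C2-N7 rises to a double bond. N5-N7 drops to a single bond. At the saddle point N5, N7, C2 and C8 form a ring of four atoms. The unlabelled carbon keeps its bonds to C8 and C2 throughout, and C8 keeps its oxygen.

New in the product is a five-membered ring of C8, N5, N7, C2 and the unlabelled carbon. C8 now bears its oxygen and N5, as a cyclic amide, and C2 bears its methyl group and the double bond to N7.

Both barriers are electronic energies in the gas phase, counted from the minimum at the reactant end of the path, on geometries from B3LYP-D3(BJ)/def2-SVP. Between M06-2X/def2-TZVP and ωB97M-V/def2-TZVP this step's barrier moves by -0.8 kcal/mol: from 19.2 kcal/mol to 18.4 kcal/mol. The class's own record, 30 steps computed alike: a median move of -0.2 kcal/mol, eight of ten from -0.7 kcal/mol to +0.5 kcal/mol: this step lies under the lower end of that span. A small median move, -0.2 kcal/mol: what counts on a next step of this class computed alike is the allowance, 0.7 kcal/mol around the barrier at M06-2X/def2-TZVP with the median added: it held in eight of ten or more of these steps. For this step the sum is 19.0 kcal/mol and the barrier at ωB97M-V/def2-TZVP 18.4 kcal/mol: 0.6 kcal/mol apart, within the allowance; that allowance is the span's longer side: a step can lie beyond the nearer end of the span and within the allowance; taken as it is, the barrier at M06-2X/def2-TZVP misses that at ωB97M-V/def2-TZVP by 0.8 kcal/mol; this step is one of the 30 steps counted.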